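Bonds to make and break in `C1C[C:6](=[O+:1][O-:2])C1.Fc1ccc(C[NH2:9])cc1>>Fc1ccc(C[NH:9][C:6]2([O:1][OH:2])CCC2)cc1`: C6-N9 forms, O2-H9 forms, N9-H9 breaks. Also, C6-O1 drops to a single bond. As drawn, from left to right, this step is an addition of an N-H bond across a carbonyl oxide. Partner A is `[O-:2][O+:1]=[C:6]1CCC1`, which bears O1, O2 and C6, and partner B is `[NH2:9]Cc1ccc(F)cc1`, which bears H9 and N9.

Look at the drawing properly. Partner A carries a four-membered carbon ring. C6 is a member of that ring, and its double bond goes to O1, which has the formal plus charge. O2 is the outer oxygen, bonded to O1, and has the formal minus charge. Partner B is a primary amine: N9 holds two hydrogens, one of them H9, and sits on a methylene group attached to a benzene ring with a fluorine opposite that group. In the product, C6 holds N9, O1 and two ring carbons, and the chain ends at O2 with the former H9 on it. So the hydrogen has to travel from N9 to the oxygen at the far end of the chain.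

Open questions for later me. Does N9 reach C6 before the hydrogen moves, or do both happen in one motion? Which partner gives electrons to the other? What does each partner pay to get into shape? How high is the climb, and where does the step end?

Geometry now. The path starts with N9-H9 measuring 1.03 Å at the reactant end of the path. The saddle point then shows C6-N9 at 2.21 Å and O2-H9 at 1.94 Å and N9-H9 at 1.04 Å at the transition state. Against that stand C6-N9 measuring 1.45 Å at the product end of the path and O2-H9 measuring 0.99 Å.

Next, how far has each bond come? Convention to remember: the charges are IAO charges and the bond orders are of Wiberg's kind, in the IAO basis, at B3LYP-D3(BJ)/def2-SVP. C6-N9 has covered 22% of the way to its product bond order at the transition state. O2-H9 has covered 5% of the way to its product bond order, and N9-H9 has covered 6% of the way to its product bond order. At this same point C6-O1 carries a bond order of 1.43 for C6-O1. Along the path C6-N9 changes before O2-H9, and along the path N9-H9 and O2-H9 change together. The saddle point is early, and the path runs in one stage.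

Now the electrons. The gap from the HOMO of partner A to the LUMO of partner B at B3LYP-D3(BJ)/def2-SVP, 5.4 eV, is larger than the gap from the HOMO of partner B to the LUMO of partner A at B3LYP-D3(BJ)/def2-SVP, 4.5 eV. Nitrogen N9 has -0.57 e on N9 at the reactant end of the path and -0.48 e on N9 at the transition state. Oxygen O2 has -0.49 e on O2 at the reactant end of the path and -0.54 e on O2 at the transition state.

On to energies, with the convention noted once: what follows is free energy (low modes after Grimme, 1 M) at ωB97M-V/def2-TZVP on geometries from B3LYP-D3(BJ)/def2-SVP in the gas phase, with each barrier counted from the separated molecules, wherever nothing else is named. What does bending each partner cost? The electronic distortion energy of partner A at B3LYP-D3(BJ)/def2-SVP in the gas phase, 7.3 kcal/mol, is larger than that of partner B, 2.2 kcal/mol. Between the bent partners the calculation has an electronic interaction energy of -23.5 kcal/mol between the two distorted partners at the transition state at B3LYP-D3(BJ)/def2-SVP in the gas phase.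

How high is the climb? Computed, the step needs a barrier of 3.7 kcal/mol at ωB97M-V/def2-TZVP//B3LYP-D3(BJ)/def2-SVP in the gas phase, in free energy (low modes after Grimme, 1 M), above the separated molecules.

And where does it end? The path closes with a -33.6 kcal/mol reaction energy at ωB97M-V/def2-TZVP//B3LYP-D3(BJ)/def2-SVP in the gas phase, in free energy (low modes after Grimme, 1 M), between the separate, relaxed molecules of the two sides.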